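As drawn, the groups on the reacting atoms are few, and they can be named one atom at a time. The smaller molecule is fluoroketene, `O=[C:2]=[CH:1]F`: C1 carries one fluorine and one hydrogen and is doubly bonded to C2, and C2 carries a doubly bonded oxygen as well. The other molecule is a benzaldehyde with a chlorine on its aromatic ring, `Clc1ccccc1[CH:4]=[O:8]`: C4 carries one hydrogen and the aromatic ring and is doubly bonded to O8. The chlorine stands ortho to the ring carbon joined to C4. The fluorine therefore stands directly on a reacting atom, and the chlorine stands on the aromatic ring attached to one.

The reaction as a whole is `O=[C:2]=[CH:1]F.Clc1ccccc1[CH:4]=[O:8]>>O=[C:2]1[C@H:1](F)[C@H:4](c2ccccc2Cl)[O:8]1`. Two bonds form in it: C1-C4 forms between the fluorine-bearing carbon and the aldehyde carbon, and C2-O8 forms between the central carbon of the fluoroketene and the aldehyde oxygen. At the same time, C1-C2 drops to a single bond and C4-O8 drops to a single bond. Every atom of the two reactants is present in the product.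

That product, `O=[C:2]1[O:8][C@@H:4](c2ccccc2Cl)[C@H:1]1F`, is a cyclic ester with a four-membered ring of three carbons and one oxygen. Going round the ring from its carbonyl carbon, C2 keeps its doubly bonded oxygen, C1 holds the fluorine and its hydrogen, C4 holds its hydrogen and the chlorine-bearing aromatic ring, and O8 links C4 back to C2. The chlorine keeps its ortho position on the aromatic ring. C1 and C4 are both stereocentres in the product, and the drawn structure specifies the configuration of each.

For this reaction's class there is a card, counted over 40 reactions that we computed ourselves; as drawn, each is a [2+2] cycloaddition of a ketene with a carbonyl compound to a beta-lactone, and each has a path that joins its two ends; all of them pair a monosubstituted ketene with an aromatic aldehyde; the same holds of this reaction, which is not one of them. A barrier counts from the separated molecules; all energies are electronic, at ωB97M-V/def2-TZVP//B3LYP-D3(BJ)/def2-SVP in the gas phase. From 12.4 kcal/mol to 24.0 kcal/mol run the middle eight tenths of the card's barriers; their median, 19.0 kcal/mol, is what the card estimates for this reaction. As an estimate for a member left out, the median of the others has a mean absolute error of 3.7 kcal/mol; for 30% of the members it lies within two kcal/mol. For this reaction the calculation gives a barrier of 11.4 kcal/mol. This barrier lies under the lower end of the span in which eight of ten of the card's barriers lie. At 7.6 kcal/mol too high, the estimate's miss is larger than the card's mean error of 3.7 kcal/mol. At the saddle point, C1-C4 measures 2.45 Å to 2.60 Å in eight of ten of the card's reactions; the estimate, their median, is 2.54 Å, the calculated length 2.46 Å, 0.08 Å apart; C2-O8 measures 1.62 Å to 1.78 Å in eight of ten of the card's reactions; the estimate, their median, is 1.70 Å, the calculated length 1.80 Å, 0.10 Å apart. C1-C4 is the longer of the two forming bonds in the card's estimate and in the calculation alike. By how far its bonds have changed, this is an early transition state.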